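In `C[N+:2](C)([C@@H:5](c1ccc(Br)cc1)[CH:3]=[CH2:7])[O-:6]>>C[N:2](C)[O:6][CH2:7]/[CH:3]=[CH:5]\c1ccc(Br)cc1` the bond to be made is C7-O6 and the bond to be broken is C5-N2. The step drawn here, read from left to right, is a [2,3]-Meisenheimer rearrangement of an allylic amine oxide. The reactant has no net charge, with a formal positive charge on N2 and a formal negative charge on O6. N2 carries two methyl groups besides O6 and C5. C5 is a stereocentre, holding one hydrogen, a para-bromophenyl ring, N2 and a vinyl group made of C3 and C7, and C7 is the methylene end of that group. Reading along the chain from the oxygen gives O6, N2, C5, C3, C7. In the product no atom carries a formal charge, N2 has three single bonds, and O6 has C7 as its second partner. C7-C3 drops to a single bond. C3-C5 rises to a double bond, drawn cis, with C7 on C3 and the ring on C5 on the same side. C5 is no longer a stereocentre and bears one hydrogen, the ring and C3. Every structure stays as optimised in the gas phase; a solvent model changes the energy alone; every barrier here is an electronic energy at B3LYP-D3(BJ)/def2-SVP; each barrier stands above the reactant at its lowest located minimum. This step has a barrier of 13.7 kcal/mol in a conductor-like polarizable continuum model of acetonitrile and one of 12.7 kcal/mol in the SMD (solvation model based on density) continuum model of acetonitrile, a shift of -1.0 kcal/mol with the change of model. Looking at all 43 counted steps of this class, the shift of the barrier has -1.0 kcal/mol as its median and -1.5 kcal/mol to -0.8 kcal/mol as the span of eight in ten; this step belongs to those counted and lies within that span. Should a further step of the class come up, the barrier in the conductor-like model of acetonitrile less 1.0 kcal/mol serves as the estimate of the one in the SMD model of acetonitrile, plus or minus 0.5 kcal/mol, the farthest that the span runs from its median; the margin takes up the spread of the shift: how near a continuum model comes to a real solvent is another matter. For the step at hand, 13.7 kcal/mol less 1.0 kcal/mol gives 12.7 kcal/mol, the very value computed in the SMD model of acetonitrile, to the tenth; with nothing taken off the gap would be 1.0 kcal/mol. On the same geometries the more reliable ωB97M-V/def2-TZVP puts this step's gas-phase barrier 11.6 kcal/mol higher than B3LYP-D3(BJ)/def2-SVP does.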